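In `COC(=O)C[N+:4](=[CH2:9])[O-:2].N#CC[C:6]#[CH:8]>>COC(=O)C[N:4]1[CH2:9][CH:8]=[C:6](CC#N)[O:2]1`, N4 of the nitrone carries a methylene group that leads to the ester group, a methyl ester, and stands between the two ends that react: the methylene carbon C9, double-bonded to N4 with no further substituent, and the oxygen O2, which holds a negative formal charge against the positive one on N4. The partner is a terminal alkyne: the triple bond joins C8, which bears one hydrogen, to C6, which bears a methylene group ending in the cyano group. C9 bonds to the terminal carbon C8, forming C9-C8, and O2 bonds to the substituted carbon C6, forming O2-C6. C9-N4 drops to a single bond, C8-C6 goes from a triple bond to a double bond, and the formal charges on N4 and O2 are gone. The product holds a new ring of five atoms, and the one double bond in that ring lies between the former alkyne carbons. Now C9 bears two hydrogens and its ring neighbours N4 and C8, C8 one hydrogen on the double bond, and C6 the ring oxygen O2 beside its methylene group. We have computed 55 reactions of this reaction's class ourselves and counted them into a card (the numbers of one class's reactions, counted together); as drawn, each of them is a 1,3-dipolar cycloaddition of a nitrone to an alkyne; all of them pair a nitrone with a terminal alkyne; where a reaction has more than one path, the card counts the one that bonds the substituted carbon of the alkyne to the oxygen end of the dipole. The setting: electronic energy, ωB97M-V/def2-TZVP//B3LYP-D3(BJ)/def2-SVP, the gas phase; a barrier is measured from the separated molecules. With 10.6 kcal/mol as their median, eight of ten of the card's barriers fall between 8.0 kcal/mol and 12.7 kcal/mol. Estimating each member by the median of all the others gives a mean absolute error of 1.5 kcal/mol, and 67% of the members come out within two kcal/mol. Estimated from the other members alone, this reaction's barrier is 10.6 kcal/mol. Computed, this reaction's barrier comes to 7.0 kcal/mol. Among the card's barriers this one lies under the lower end of the span that holds eight of ten. The estimate came out 3.6 kcal/mol too high, a miss larger than the card's mean error of 1.5 kcal/mol. At the saddle point, C9-C8 spans 2.13 Å to 2.20 Å over the card's middle eight tenths, is estimated at 2.16 Å and calculated at 2.21 Å; O2-C6 spans 2.07 Å to 2.24 Å over the card's middle eight tenths, is estimated at 2.16 Å and calculated at 2.13 Å.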